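Which bonds have to be made and broken in `[BH3-:4][NH3+:1].C/[N:8]=[CH:2]/c1cccc(F)c1>>[BH2:4][NH2:1].C[NH:8][CH2:2]c1cccc(F)c1`? H1-N8 and H4-C2 form, while H1-N1 and B4-H4 break. That makes two bonds made and two broken, and each of the four ends on a hydrogen.

Start with the left side. The partner `[BH3-:4][NH3+:1]` is ammonia borane: B4 carries three hydrogens, one of them H4, and N1 carries three, one of them H1. As drawn, B4 bears a formal negative charge and N1 a formal positive one.

The other partner, `C/[N:8]=[CH:2]/c1cccc(F)c1`, is an imine. C2 carries one hydrogen and a benzene ring with fluorine in the meta position, and N8 carries the methyl group. C2 and N8 share a double bond.

Where do the two named hydrogens go? H4 leaves B4 and arrives on C2, the carbon end of that double bond. H1 leaves N1 and arrives on N8, the nitrogen end. Each named hydrogen of the borane partner ends up on the imine partner. C2-N8 drops to a single bond.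

What stands on the right side, then? One product is `C[NH:8][CH2:2]c1cccc(F)c1`, a secondary amine: N8 now holds the former H1 and the methyl group, and C2 is a methylene carbon between N8 and the ring. The other product is `[BH2:4][NH2:1]`: B4 keeps two hydrogens, N1 keeps two, and neither atom bears a formal charge. B4-N1 is drawn as a single bond on both sides. No bond to the fluorine or to the methyl group is made or broken.

So you have one saddle point between these two sides. How high is it?

No structure was relaxed in a solvent: each number there rests on single points at the gas-phase geometries and is set against the gas phase; energies are electronic, at B3LYP-D3(BJ)/def2-SVP, the barrier counted from the complex of the two partners; 0.5 kcal/mol or less counts as about the same. The calculation gives this step a barrier of 19.1 kcal/mol in the gas phase. The conductor-like model raises the barrier by 4.8 kcal/mol in acetonitrile and raises it by 2.7 kcal/mol in toluene. SMD raises the barrier by 5.4 kcal/mol in acetonitrile and raises it by 3.1 kcal/mol in toluene. For acetonitrile SMD leaves the barrier 0.6 kcal/mol above the conductor-like model's, the larger of the two gaps between the models. By charge is meant the IAO charge. The named atoms are B4 and N1 of the ammonia borane, C2 and N8 of the imine, and the two hydrogens H4 and H1; H1-N1 and B4-H4 break, H1-N8 and H4-C2 form, and C2-N8 drops to a single bond. The named atoms bear about as much charge, whatever its sign, at the transition state as at the reactant end of the path. In every 100 steps computed alike whose named atoms bear about as much charge, signs aside, at the transition state, acetonitrile in the conductor-like model lowers the barrier in 47, raises it in 18 and leaves it about the same in 35: this step belongs to the 18 with the higher barrier; in SMD acetonitrile raises this step's barrier.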